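Question: for the fragmentation `C=[C:8]([NH:1][CH:3]=O)[CH2:4]C>>C[CH2:4][CH:3]=O.C=[C:8]=[NH:1]`, what did a forecast made from the structures alone say about the barrier, the breaking bonds and the character of the transition state, and what does the calculation give?

The forecaster could see the reactant `C=[C:8]([NH:1][CH:3]=O)[CH2:4]C`, the two products `C[CH2:4][CH:3]=O` and `C=[C:8]=[NH:1]`, the list of bonds that change, and the level and medium of the calculation. It could see no energy, no length and no bond order. The drawn structures say this much. In the reactant C8 carries the ethyl group through C4 and the nitrogen N1, and N1 carries the formyl carbon C3. Between reactant and products C4-C3 forms, C4-C8 breaks and N1-C3 breaks. The four reacting atoms C4, C8, N1 and C3 form a ring of four at the transition state.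

The forecaster reasoned that a rearrangement across four centres would have poor orbital overlap and should therefore cost a great deal of energy. It reasoned that the migrating carbon would have to bridge two centres at once while an amide bond was being broken. The forecaster thought that this amide bond would be strengthened by delocalisation of the nitrogen lone pair into the carbonyl group. The forecaster judged that the substituents would do little to ease the step, since a primary carbon should have no special ability to carry the character that builds up in a bridging position. It expected some assistance from the formyl carbon as an acceptor and from the nitrogen lone pair. The forecaster assumed that the two products would lie well above the reactant in energy, so the transition state should look like the products. The forecaster pictured the old carbon-carbon bond as largely broken there and expected the amide bond to be well stretched.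

Now the calculation, geometry before energy. The saddle point shows lengths of 2.09 Å for C4-C3 and 2.34 Å for C4-C8 and 1.50 Å for N1-C3 at the transition state. For the electronic side of the same picture a convention is needed: the charges are IAO charges and the bond orders are of Wiberg's kind, in the IAO basis, at B3LYP-D3(BJ)/def2-SVP on the data set's geometries. Around the ring the calculation gives a bond order of 0.42 for C4-C3 at the transition state and a bond order of 0.30 for C4-C8. The two bonds at nitrogen show a bond order of 0.82 for N1-C3 and a bond order of 1.57 for N1-C8. On the two breaking bonds: C4-C8 is further along than N1-C3 at the transition state. Expressed as shares of the change between reactant and products, C4-C8 has made 70% of its change in bond order at the transition state, and N1-C3 has made 31% of its change in bond order. For the new bond, C4-C3 has made 42% of its change in bond order. Over the set, the three forming and breaking bonds have made 48% of their change in bond order on average. The migrating carbon carries a charge of -0.35 e on C4, and the carbon that receives it carries a charge of 0.27 e on C3.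

The energies need their convention as well: unless something else is named, an energy here is an electronic energy at B3LYP-D3/TZVP in the gas phase, and a barrier is counted from the reactant as the data set optimised it on its own. The saddle point and the energies, at B3LYP-D3/TZVP, come from the RGD1 data set, which assigned the saddle point to this reaction with a trained classifier and reports no path followed from it at a DFT level; ours, on the data set's geometries, are the bond orders and charges, at B3LYP-D3(BJ)/def2-SVP. For the forward direction the calculation gives a 105.6 kcal/mol barrier in electronic energy at B3LYP-D3/TZVP in the gas phase (above the reactant as the data set optimised it on its own). Between the two sides it gives a reaction energy in electronic energy at B3LYP-D3/TZVP in the gas phase (between the molecules of the two sides, each as the data set optimised it on its own) that comes to 36.5 kcal/mol. For the back reaction it gives a reverse barrier in electronic energy at B3LYP-D3/TZVP in the gas phase (above the separate products, each as the data set optimised it on its own) that comes to 69.1 kcal/mol.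

The verdicts follow, item by item. On the carbon-carbon bond that breaks: the blind forecast of 2.30 Å for C4-C8 at the transition state was 0.04 Å too short, which counts as a hit. On the amide bond: the forecast of 1.95 Å for N1-C3 was 0.45 Å too long. On the character of the transition state: the blind forecast that the transition state would be late does not hold: the transition state is central. On the height of the barrier: the blind forecast of 70.0 kcal/mol for the barrier in electronic energy at B3LYP-D3/TZVP in the gas phase (above the reactant as the data set optimised it on its own) was 35.6 kcal/mol too low.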